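How far apart do two kinds of calculation put the barrier of `N[C:5](C[O:7][CH:9]=O)=[O:4]>>N[C@@:5]1([O:4][CH:9]=O)C[O:7]1`, and what should I allow for on a next step of its kind?

The bonds to be made are C5-O7 and O4-C9, and the bond to be broken is O7-C9. Two carbon-oxygen bonds form, a carbon-oxygen bond breaks and a carbon-oxygen double bond becomes a single bond: this pattern the step shares with the other members of its class, steps that start from one molecule, all from two public data sets, all recomputed alike. For the class it counts which bonds change and which of them share an atom, nothing else in the molecule; no member has more than 10 non-hydrogen atoms.

The reactant is one open-chain molecule with two carbonyl carbons, C5 and C9, linked through a methylene carbon and O7. C5 is an amide carbon: it bears an amino group, the methylene carbon and O4, held by a double bond. C9 is the carbon of a formate ester: it bears one hydrogen and a doubly bonded oxygen, and its single bond goes to O7, the ester oxygen on the methylene carbon. C5-O4 drops to a single bond. At the saddle point the reacting atoms C5, O4, C9 and O7 form a ring of four atoms. The product holds a new three-membered ring, an epoxide made of C5, O7 and the methylene carbon. C5 now bears the amino group and O4 besides its two ring bonds, and O4 is the ester oxygen of the formate group.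

Gas phase, electronic energies, barriers from the minimum at the reactant end of the path; the geometries come from B3LYP-D3(BJ)/def2-SVP. At M06-2X/def2-TZVP this step's barrier is 60.8 kcal/mol, at ωB97M-V/def2-TZVP 58.6 kcal/mol: a move by -2.2 kcal/mol. The class's own record, 72 steps computed alike: a median move of -3.0 kcal/mol, eight of ten from -3.9 kcal/mol to -2.4 kcal/mol: this step lies over the upper end of that span. For a next step computed alike expect the barrier at ωB97M-V/def2-TZVP within 0.9 kcal/mol of its barrier at M06-2X/def2-TZVP plus the class's median: in the class itself that held for eight of ten or more of the steps. This step itself: 60.8 kcal/mol at M06-2X/def2-TZVP against 58.6 kcal/mol at ωB97M-V/def2-TZVP, 2.2 kcal/mol apart; with the median added 57.8 kcal/mol, 0.8 kcal/mol apart: within the allowance; the allowance is the longer of the span's two sides from the median, so a step beyond the end nearer the median can still lie within the allowance. This step is itself among the 72 steps counted.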